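The forecaster thought of an exchange across four atoms the moment it saw `[H]/N=[C:9](/C)[NH2:5].N/[N:4]=[CH:2]/O>>[H]/N=[C:9](/C)[N:4](N)[CH:2](O)[NH2:5]`. Partner A is `N/[N:4]=[CH:2]/O`, which bears C2 and N4, and partner B is `[H]/N=[C:9](/C)[NH2:5]`, which bears N5 and C9.

Read the drawing the way one reads any scheme at the bench. On the left, C9 carries a methyl group, an imine nitrogen and the amino nitrogen N5. C2 carries a hydrogen, a hydroxyl group and a double bond to N4, and N4 carries an amino group of its own. On the right, N5 is bonded to C2 and N4 is bonded to C9, and C2 has four single bonds. So N5-C2 forms, C9-N4 forms, C9-N5 breaks, and C2-N4 drops to a single bond. The methyl group, the hydroxyl group, the amino group on N4 and the imine nitrogen on C9 all stay on the atoms that carry them in the drawing, and N5 keeps its two hydrogens. The reacting atoms C9, N5, C2 and N4 form a ring of four atoms at the transition state.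

The forecaster reasoned that this ring would come at a price. It expected the four-membered arrangement to force poor overlap of orbitals. It also expected N4 to reach C9 roughly in the plane that holds the departing N5. The forecaster reasoned that breaking C9-N5 would be costly because conjugation with the imine should stabilise that bond. It reasoned that the hydroxyl group on C2 and the amino group on N4 would lend some electron richness, and that this should help the attack by N4. The forecaster concluded that the penalties should still outweigh that help.

For the geometry, the forecaster pictured C9-N5 stretched beyond a normal single bond and still uncut at the transition state. It argued that N5-C2 should be of comparable length, since the exchange should be roughly symmetric in what was broken and what was made. It guessed the forming bond to be slightly longer than the breaking one, and it judged the transition state to be central.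

The calculation takes these points one at a time, and the height of the climb comes up for answer at the start. Energies are given in electronic energy at ωB97M-V/def2-TZVP//B3LYP-D3(BJ)/def2-SVP in the gas phase, unless something else is named, and a barrier is counted from the separated molecules. A first figure for the climb is a barrier in electronic energy above the separated molecules at B3LYP-D3(BJ)/def2-SVP in the gas phase that comes to 52.1 kcal/mol. The second figure is a barrier in electronic energy above the separated molecules at ωB97M-V/def2-TZVP//B3LYP-D3(BJ)/def2-SVP in the gas phase that comes to 52.6 kcal/mol, and the blind forecast of 38.0 kcal/mol for the barrier in electronic energy above the separated molecules at ωB97M-V/def2-TZVP//B3LYP-D3(BJ)/def2-SVP in the gas phase was 14.6 kcal/mol too low.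

What is the climb spent on? The electronic distortion energy of partner A at B3LYP-D3(BJ)/def2-SVP in the gas phase, 53.2 kcal/mol, is larger than that of partner B, 19.3 kcal/mol. Set against those costs is an electronic interaction energy of -20.4 kcal/mol between the two distorted partners at the transition state at B3LYP-D3(BJ)/def2-SVP in the gas phase.

Now the geometry of the saddle point, bond by bond, beginning with the new bond at C2. The path ends with N5-C2 measuring 1.45 Å at the product end of the path, and the saddle point has N5-C2 measuring 1.58 Å at the transition state. The forecast of 2.02 Å for N5-C2 was 0.44 Å too long.

The bond that breaks is next. It starts from C9-N5 measuring 1.38 Å at the reactant end of the path and reaches C9-N5 measuring 1.55 Å at the transition state. The forecast of 1.95 Å for C9-N5 was 0.40 Å too long.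

That leaves the new bond to N4. The path has C9-N4 measuring 1.40 Å at the product end of the path, and the saddle point has C9-N4 measuring 2.12 Å at the transition state.

Lengths alone tell a chemist only part of what has happened to the electrons. The bond orders are of Wiberg's kind, in the IAO basis and the charges are IAO charges, at B3LYP-D3(BJ)/def2-SVP. Between the two molecules, partner A has taken up 0.30 e of charge at the transition state, and partner B has given up 0.30 e of charge at the transition state. At the nitrogen that moves over to C2, the path runs from -0.49 e on N5 at the reactant end of the path to -0.28 e on N5 at the transition state. At the other ring nitrogen, it runs from -0.25 e on N4 at the reactant end of the path to -0.48 e on N4 at the transition state.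

How far has each bond come by the saddle point? The optimised structure has N5-C2 with a bond order of 0.78, C9-N5 with a bond order of 0.81 and C9-N4 with a bond order of 0.29. Beside them stands C2-N4 with a bond order of 1.16. N5-C2 stands at 77% of its change in bond order, while C9-N5 stands at 32% of its change in bond order. C9-N4 stands at 26% of its change in bond order.

As for the sequence along the path, along the path N5-C2 changes before C9-N4, and along the path C9-N5 and C9-N4 change together. The path runs in one stage. The three forming and breaking bonds have made 45% of their change in bond order on average at the transition state. The blind forecast that the transition state would be central holds: the saddle point is central.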